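`CC[C@:9]1(CC#N)[CH2:6][C:5](=O)[O:8]1>>CC[C:9](CC#N)=[O:8].O=[C:5]=[CH2:6]`

`CC[C@@:9]1(c2cc(F)cc(F)c2)[CH2:6][C:5](=O)[O:8]1>>CC[C:9](c1cc(F)cc(F)c1)=[O:8].O=[C:5]=[CH2:6]`

Taken from left to right as drawn, the one reaction is a [2+2] cycloreversion of a beta-lactone to a ketene and a carbonyl compound and so is the other.

One group is swapped between the two structures: the cyanomethyl member has a cyanomethyl group where the 3,5-difluorophenyl member has a 3,5-difluorophenyl group. Everything in these notes goes for both members unless I name one.

Left-hand side: one molecule, with a four-membered ring. Its ring atoms, in ring order, are C9, C6, C5 and O8, and O8 is bonded back to C9. C5 also carries a carbonyl oxygen, and C9 carries an ethyl group and the swapped group.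

Right-hand side: two molecules, a ketone and ketene. The ketone holds C9 and O8; the ketene holds C6, C5 and the carbonyl oxygen of C5.

Gone on the right: C6-C9 breaks and O8-C5 breaks, and with them the ring is lost. New on the right: C9-O8 rises to a double bond, and C6-C5 rises to a double bond.

The swapped group sits on C9, an atom whose bonds change. On the left, C9 is a ring carbon; on the right, it is the carbonyl carbon of the ketone. In the cyanomethyl member, a methylene carbon is the atom bonded to C9, and the cyano group stands on that methylene carbon. In the 3,5-difluorophenyl member, a carbon of the benzene ring is bonded directly to C9, and the two fluorine atoms stand at ring positions three and five, counted from that carbon. The ketene holds no part of the swapped group, and it is the same molecule in both members.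

Which member has the lower, that is the more negative, reaction energy is said only for differences above 1.0 kcal/mol; either member's reaction energy is a difference between the separate, relaxed molecules of the two sides: right-hand side less left-hand side; only the medium changes; the reaction energies stay electronic and at B3LYP-D3(BJ)/def2-SVP; in the solvent model no structure is relaxed again: reactants and products stand as optimised in the gas phase.

In the gas phase the reaction energy of the cyanomethyl member is 28.8 kcal/mol and that of the 3,5-difluorophenyl member 26.3 kcal/mol, so that the 3,5-difluorophenyl member lies 2.5 kcal/mol lower.

Taken in a conductor-like polarizable continuum model of toluene, the reaction energy is 28.9 kcal/mol in the cyanomethyl member's case and 26.4 kcal/mol in the 3,5-difluorophenyl member's; the 3,5-difluorophenyl member's reaction energy is the lower of the two, by 2.5 kcal/mol.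

Run the 3,5-difluorophenyl member's reaction forwards and the cyanomethyl member's backwards, on paper: the energy of that exchange is the 3,5-difluorophenyl member's reaction energy less the cyanomethyl member's.

The shifts from the gas phase to the conductor-like model of toluene are +0.1 kcal/mol (the cyanomethyl member) and +0.1 kcal/mol (the 3,5-difluorophenyl member): the difference stays at -2.5 kcal/mol, the same to the tenth.

In this class, where 170 pairs of 138 reactions are counted, one reaction energy shifts by 0.2 kcal/mol and a pair's difference by 0.2 kcal/mol (median sizes); in eight pairs out of ten the difference changes by 0.5 kcal/mol at most; of 136 pairs with a lower member in the gas phase, that member is still the lower in the conductor-like model of toluene in 135, the other one in none, and the call is too close in 1; this pair was itself counted.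

Given a further pair from this class, take the difference as it stands in the gas phase and use that value in the conductor-like model of toluene: eight pairs out of ten stay within 0.5 kcal/mol; the ranking is kept in 135 of 136 ranked pairs; for a single reaction energy the median shift, 0.2 kcal/mol, is not above the 0.2 kcal/mol by which a difference changes; the accuracy of the continuum model is not what these counts test.

In this pair the difference is the same to the tenth at both settings, within the rule's 0.5 kcal/mol; and the 3,5-difluorophenyl member keeps the lower reaction energy from the gas phase to the conductor-like model of toluene.

How often such an estimate holds was counted on some computed cases of the class; for further cases it may hold less often.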